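Begin at the reactant end of the path, before any bond has started to change, with the reaction as drawn in front of you: `CO[B:2](OC)[CH2:4]/[CH:7]=[CH:9]/c1ccc(Br)cc1>>CO[B:2](OC)[C@H:9](c1ccc(Br)cc1)[CH:7]=[CH2:4]`. As drawn, from left to right, this step is a 1,3-borotropic shift of an allylboron compound. What do you have on the left? The reactant is `CO[B:2](OC)[CH2:4]/[CH:7]=[CH:9]/c1ccc(Br)cc1`. Boron B2 carries two methoxy groups and one carbon, the methylene carbon C4. C4 is joined to C7, and C7 is joined by a double bond to C9. C9 carries a hydrogen and a para-bromophenyl group, a benzene ring with its bromine opposite the point of attachment. The three carbons C4, C7 and C9 make up a chain, with boron at one end and the para-bromophenyl group at the other.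

What stands on the right? The product is `CO[B:2](OC)[C@H:9](c1ccc(Br)cc1)[CH:7]=[CH2:4]`. Boron B2 still carries its two methoxy groups, but the carbon on it is now C9. C9 holds four different partners, namely B2, C7, a hydrogen and the para-bromophenyl group, and it is drawn with a defined configuration. C4 has become a methylene end, with two hydrogens and a double bond to C7.

Which bonds change? You can read them off the two drawings. B2-C9 forms. B2-C4 breaks. C4-C7 rises to a double bond. C7-C9 drops to a single bond. That makes one bond formed, one broken and two that change their order, and all four lie among the atoms B2, C4, C7 and C9.

And what do the reacting atoms bear? B2 has the oxygens of its two methoxy groups beside it on both sides of the arrow. C4 and C7 bear hydrogens alone, apart from their links within the chain. C9 is the carbon with the para-bromophenyl group on it, so boron travels from a methylene carbon to the carbon that bears that group. The methoxy groups and the para-bromophenyl group appear unchanged in both drawings.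

Where between these two drawings does the saddle point lie?

Energies are electronic, at B3LYP-D3(BJ)/def2-SVP in the gas phase, counted from the minimum at the reactant end of the path; how far a bond has come means the share made of its change in Wiberg bond order between the path's two ends. The step has a barrier of 42.8 kcal/mol and a reaction energy of +5.3 kcal/mol. At the saddle point B2-C9 measures 1.89 Å (bond order 0.47) and B2-C4 measures 1.99 Å (bond order 0.41). There the two forming and breaking bonds have come 54% of their way on the mean; in its class, 52 steps computed alike, the median is 54% and eight of ten lie between 51% and 58%: this step lies inside that span. Halved at the median of their reaction energies, +5.4 kcal/mol, these steps show a median of 53% at the saddle points of the less uphill half and of 54% in the other half: within a point of each other: in this class the two halves do not part; this step is of the less uphill half. The 116 classes computed alike, cut in three by their median reaction energies: in the most downhill third (-107.7 kcal/mol to -31.9 kcal/mol) the classes' saddle points lie at a median of 27%, in the middle third at 40%, in the third at the uphill end (-6.0 kcal/mol to +37.8 kcal/mol) at 51%; this step's class, at +5.4 kcal/mol, is of the last third; for related steps textbooks know this direction, the more downhill the earlier the saddle point, as the Hammond postulate. Eight of ten or more of the steps of this step's class keep within 4 points of its median; allow for as much on a next step of the class.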